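`[H]/N=[C:3](/C[C:1](C)=[O:8])[NH2:6]`

Four atoms, C1, N6, C3 and O8, make up the ring at the saddle point in which the bonds change. The reaction as drawn is `[H]/N=[C:3](/C[C:1](C)=[O:8])[NH2:6]>>[H]/N=[C:3]1/C[C:1](C)([NH2:6])[O:8]1`. The bonds that change in this step: a carbon-nitrogen bond forms, a carbon-oxygen bond forms, a carbon-nitrogen bond breaks and a carbon-oxygen double bond becomes a single bond; the members of its class, steps that start from one molecule, drawn from two public data sets and recomputed here, share this pattern. Of a structure only the changing bonds, and which of them have an atom in common, decide on membership; 9 non-hydrogen atoms is the largest member's size. The starting molecule is an open chain, and no atom in it carries a formal charge. C1 is a ketone carbon with three neighbours: a methyl group, a methylene group and O8, held by a double bond. The methylene group links C1 to C3, which also has three neighbours: the methylene carbon, the amino nitrogen N6 on a single bond, and an imine nitrogen with its one hydrogen on a double bond. The amino nitrogen N6 is the group that changes carbon: C3-N6 breaks and C1-N6 forms. In the same step C3-O8 forms and C1-O8 drops to a single bond. The product is a four-membered ring of C3, the methylene carbon, C1 and O8, with O8 as the ring oxygen. C1 now bears the methyl group, the amino group, O8 and the ring methylene, and C3 bears O8, the ring methylene and the imine nitrogen. The two barriers are taken from the minimum at the reactant end of the path; one level serves throughout, B3LYP-D3(BJ)/def2-SVP in the gas phase, for geometries and harmonic frequencies too; in this class one molecule passes through the saddle point. No vibration is ever at rest; what all of them keep at absolute zero is the zero-point energy, and its change enters the barrier. This step's barrier goes from 78.6 kcal/mol in electronic energy to 76.6 kcal/mol with zero-point energy: by -2.0 kcal/mol. 104 steps counted for the class: a median correction of -1.8 kcal/mol, four in five between -3.2 kcal/mol and -0.8 kcal/mol; this step's correction lies inside that range. The rule to carry over: electronic barrier less 1.8 kcal/mol gives the barrier with zero-point energy, within 1.4 kcal/mol for at least four in five counted steps. Checked on this step itself: 76.8 kcal/mol from the rule, 76.6 kcal/mol from the calculation, a distance of 0.2 kcal/mol, inside the margin.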